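`C[C:10](Br)=[CH2:7].Fc1cc(F)cc([C:5](=[O:2])[O:1][OH:6])c1>>C[C@:10]1(Br)[CH2:7][O:6]1.Fc1cc(F)cc([C:5]([OH:2])=[O:1])c1`

`C[C:10](Br)=[CH2:7].CC(C)[C:5](=[O:2])[O:1][OH:6]>>C[C@:10]1(Br)[CH2:7][O:6]1.CC(C)[C:5]([OH:2])=[O:1]`

The pair shown is made of two reactions of a single class: from left to right as drawn, an epoxidation of an alkene by a peracid (the Prilezhaev reaction) each time.

The one thing that differs between the two schemes is the group on C5: the 3,5-difluorophenyl member carries a 3,5-difluorophenyl ring there, the isopropyl member an isopropyl group. On the left-hand side of each reaction stand two molecules. One is the alkene, with C10 carrying a methyl group and a bromine atom and joined by a double bond to the methylene carbon C7. The other is the peracid, where C5 holds O2 by a double bond and O1 by a single bond, O1 is joined to O6, and O6 carries H6. On the right-hand side stand an epoxide, a three-membered ring of C7, C10 and O6, and a carboxylic acid. The bond changes are the same in both members. The right-hand side has three bonds that the left-hand side lacks: C7-O6, C10-O6 and H6-O2. Two are gone: O6-H6 and O6-O1. C7-C10 drops to a single bond, C5-O2 drops to a single bond, and O1-C5 rises to a double bond. The changed group is bonded directly to C5, on the left-hand side in the peracid and on the right-hand side in the acid. C5 is itself an atom whose bonds change, so the group sits next to such an atom. O6 lies three bonds from the group, and on the left-hand side C7 and C10 belong to the other molecule.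

Two reaction energies within 1.0 kcal/mol of each other are too close to call; otherwise the more negative one is named as the lower; the level B3LYP-D3(BJ)/def2-SVP and electronic energy are common to the four reaction energies; reactants and products keep their gas-phase structures, and the solvent model is applied to these in a single-point calculation; either member's reaction energy is a difference between the separate, relaxed molecules of the two sides: right-hand side less left-hand side.

In the gas phase the reaction energy of the 3,5-difluorophenyl member is -49.8 kcal/mol and that of the isopropyl member -48.2 kcal/mol: a difference of 1.6 kcal/mol, and the 3,5-difluorophenyl member lies lower.

In a conductor-like polarizable continuum model of acetonitrile, -52.7 kcal/mol is computed as the reaction energy of the 3,5-difluorophenyl member, -50.7 kcal/mol as that of the isopropyl member; the difference comes to 2.0 kcal/mol, and the lower value belongs to the 3,5-difluorophenyl member.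

The isopropyl member's reaction energy less the 3,5-difluorophenyl member's equals the energy of an exchange on paper, in which the isopropyl member's reaction runs forwards and the 3,5-difluorophenyl member's backwards.

Putting the conductor-like model of acetonitrile in place of the gas phase shifts the 3,5-difluorophenyl member's reaction energy by -2.9 kcal/mol and the isopropyl member's by -2.5 kcal/mol; that takes the difference from +1.6 kcal/mol to +2.0 kcal/mol: a change of 0.4 kcal/mol.

For 570 pairs from 412 reactions of the class, one reaction energy shifts by 2.7 kcal/mol and a pair's difference by 0.3 kcal/mol (median sizes); in eight pairs out of ten the difference changes by 0.8 kcal/mol at most; ranking is possible in the gas phase for 314 pairs: in the conductor-like model of acetonitrile the ranking comes out the same in 288, opposite in none, too close to call in 26; this pair was itself counted.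

Looking ahead to the next pair of this class, estimate the difference in the conductor-like model of acetonitrile by the one in the gas phase; eight times out of ten the two lie within 0.8 kcal/mol; the lower member stays the lower in 288 of 314 pairs that can be ranked; single reaction energies are shifted at least twice as much, 2.7 kcal/mol against 0.3 kcal/mol in the median; what is measured is the change of medium, not the error of the continuum model.

In this pair the difference changes by 0.4 kcal/mol, within the rule's 0.8 kcal/mol; and the 3,5-difluorophenyl member keeps the lower reaction energy from the gas phase to the conductor-like model of acetonitrile.

How often such an estimate holds was counted on some computed cases of the class; for further cases it may hold less often.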